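`C=[C:1]([C:4]#N)[C:3](=O)[N:7](C)C>>C[N:7](C)[C:4]#N.C=[C:1]=[C:3]=O`

As drawn, an acrylamide that carries a cyano group and a dimethylamide group on the same alkene carbon falls apart into dimethylcyanamide and a cumulated ketene. One bond forms, N7-C4. Two bonds break, C1-C4 and N7-C3. The reacting atoms form a ring of four at the transition state.

For the two fragments the calculation shows that the product end of the path is one complex in which the product molecules lie side by side.

In e, and in the order reactant end of the path, transition state, product end, the labelled atoms bear these IAO charges, at B3LYP-D3(BJ)/def2-SVP: C4 0.12, 0.14, 0.20; C1 -0.08, -0.23, -0.24; C3 0.40, 0.38, 0.36; N7 -0.16, -0.05, -0.16.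

N7 is the amide nitrogen, which bears two methyl groups and is tied to the carbonyl carbon in the reactant and to the cyano carbon in the product; of the three places it is at the transition state that N7 is most positive: by 0.11 e against the reactant end of the path, by 0.11 e against the product end.

C1 is the alkene carbon that holds both the cyano group and the carbonyl group in the reactant and sits in the middle of the cumulated chain in the product; the largest shift toward negative charge among the labelled atoms on the way to the transition state is C1's: 0.15 e.

The Wiberg bond orders (IAO basis, at B3LYP-D3(BJ)/def2-SVP) of the bonds that change, again at the reactant end of the path, the transition state and the product end: N7-C4 0.00, 0.92, 1.22; C1-C4 1.09, 0.34, 0.00; N7-C3 1.22, 0.55, 0.02; C3-C1 0.94, 1.36, 1.84.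

N7-C4 joins the amide nitrogen to the cyano carbon, and N7-C3 is the amide bond of the reactant; of the bonds that form or break, N7-C4, which forms, has come furthest at the transition state, 75% of its change in bond order, and N7-C3, which breaks, least, 56%.

The transition state has a single imaginary frequency of 429i cm-1; of the stretching of the three forming and breaking bonds in that mode C1-C4 makes up the largest share, 75%.

Added up over the changing bonds that end at one atom, the Wiberg orders at the reactant end of the path, at the transition state and at the product end come to: N7 (N7-C4 and N7-C3): 1.22, 1.47, 1.24, highest at the transition state; C1 (C1-C4 and C3-C1): 2.03, 1.70, 1.84, lowest at the transition state.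

Highest at the transition state, by 0.10 or more against both ends, in 97, neither highest nor lowest by that much in 2, lowest in 1: that is how the sum of the orders of an atom's changing bonds stands in every 100 labelled nitrogen and oxygen atoms, in the steps computed for this set as this one was, that have two or more such bonds and are more positive at the transition state than at either end of the path; N7 is among the 97 with the highest sum at the transition state.

For the passage of the cyano group from C1 to N7 through the ring of four atoms, the computed path has an 89.1 kcal/mol barrier in electronic energy above the minimum at the reactant end of the path at ωB97M-V/def2-TZVP//B3LYP-D3(BJ)/def2-SVP in the gas phase.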